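`C1CC12[CH:8]=[CH:3][CH:4]=[CH:2]2.C[C:5](c1ccco1)=[S:7]>>C[C@@:5]1(c2ccco2)[C@@H:8]2C3(CC3)[C@@H:2]([CH:4]=[CH:3]2)[S:7]1`

`C1CC12[CH:8]=[CH:3][CH:4]=[CH:2]2.C[C:5](c1ccccc1)=[S:7]>>C[C@@:5]1(c2ccccc2)[C@@H:8]2C3(CC3)[C@@H:2]([CH:4]=[CH:3]2)[S:7]1`

As drawn, from left to right, either reaction is a hetero-Diels-Alder reaction of a diene with a thiocarbonyl compound.

The single change between the two structures is the ring on C5: the 2-furyl member carries a furan ring there, joined through the carbon next to its oxygen, and the phenyl member carries a benzene ring. Everything else is common to both members. The diene is a five-membered carbon ring whose two double bonds are C8-C3 and C4-C2. The one saturated carbon of that ring links C8 and C2, and it is also part of a three-membered carbon ring, so the two rings share this spiro carbon. The partner is a thiocarbonyl compound: C5 is double-bonded to S7 and bears a methyl group beside the varied ring.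

Two bonds form, C8-C5 and C2-S7, so the end carbons of the diene take up the carbon and the sulfur of the thiocarbonyl group. C8-C3 and C4-C2 each drop to a single bond, C3-C4 rises to a double bond, and C5-S7 drops to a single bond. The varied group therefore stands directly on a reacting atom: C5 gains a bond to C8 and keeps the ring it carries. In each product, a six-membered ring runs through C5, C8, C3, C4, C2 and S7, and the spiro carbon bridges C8 and C2, with its three-membered ring intact.

Electronic energy and the level B3LYP-D3(BJ)/def2-SVP apply to every barrier here; one set of geometries, from the gas phase, serves both media; gaps of 1.0 kcal/mol or less are left uncalled; both members' barriers are counted from the separated molecules.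

The 2-furyl member comes to a barrier of 6.3 kcal/mol in the gas phase, the phenyl member to one of 5.4 kcal/mol; with 0.9 kcal/mol between the two, the barriers are too close to call.

The 2-furyl member's barrier stands at 8.1 kcal/mol and the phenyl member's at 6.8 kcal/mol in a conductor-like polarizable continuum model of acetonitrile: the phenyl member has the lower barrier, by 1.3 kcal/mol.

Going from the gas phase to the conductor-like model of acetonitrile, the barrier of the 2-furyl member moves by +1.8 kcal/mol, that of the phenyl member by +1.4 kcal/mol; the phenyl member's barrier less the 2-furyl member's makes a gap of -0.9 kcal/mol before the change and of -1.3 kcal/mol after, a move of 0.4 kcal/mol.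

For the 80 pairs counted in this class, which 107 reactions make up, the sizes of the moves have these medians: 0.8 kcal/mol for a barrier, 0.4 kcal/mol for a gap; for eight of ten gaps the move is 0.7 kcal/mol or less; of the 57 pairs with a called gap in the gas phase the order is the same in the conductor-like model of acetonitrile for 55, the other way round for none and too close to call for 2; the class's count takes in this pair too.

As for a further pair of this class, the gap in the gas phase carries over to the conductor-like model of acetonitrile as it is, within 0.7 kcal/mol in eight cases of ten; a barrier by itself moves by 0.8 kcal/mol in the median, at least twice as far as a gap (0.4 kcal/mol); how true the continuum model is lies outside these numbers.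

The gap of this pair moves by 0.4 kcal/mol, which lies within the 0.7 kcal/mol that covers eight cases of ten; in the gas phase the two are too close to call; in the conductor-like model of acetonitrile the phenyl member has the lower barrier.

How often such an estimate holds was counted on some computed cases of the class; for further cases it may hold less often.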